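In `CO[C:5]1=[CH:6][CH:3]=[CH:4][S:9][C:7]1(C)C>>CO[C:5](/[CH:6]=[CH:3]\[CH:4]=[S:9])=[C:7](C)C` the one bond to break is S9-C7, and no new link between two atoms forms. The ring as drawn has six atoms: C5, C6, C3, C4, S9 and C7. C5 carries the methoxy group, C7 carries two methyl groups, and S9 stands between C4 and C7.

What becomes of the remaining bonds of the ring? With S9-C7 gone, the drawn structures give a new pattern along the chain: C7-C5 rises to a double bond, C6-C3 rises to a double bond and S9-C4 rises to a double bond, while C5-C6 drops to a single bond and C3-C4 drops to a single bond. The step drawn here, read from left to right, is a six-electron ring opening of a 2H-thiopyran, in which the bond from sulfur to the saturated ring carbon breaks, to an open-chain thiocarbonyl compound with a cis middle double bond.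

The saddle point of this step and the minima on both sides were optimised at B3LYP-D3(BJ)/def2-SVP, and every other level here is a single point on those geometries. How high is the barrier at the level of the geometry, where does the open chain end up, and what do the other levels give for the same structures? What follows is electronic energy at B3LYP-D3(BJ)/def2-SVP in the gas phase wherever nothing else is named, with each barrier counted from the reactant at its lowest located minimum. For the ring opening the calculation gives a 28.2 kcal/mol barrier in electronic energy above the reactant at its lowest located minimum at B3LYP-D3(BJ)/def2-SVP in the gas phase. The open chain comes with a reaction energy of 17.6 kcal/mol in electronic energy between the separate, relaxed molecules of the two sides at B3LYP-D3(BJ)/def2-SVP in the gas phase.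

What becomes of the barrier and the reaction energy at PBE0-D3(BJ)/def2-SVP? The ring opening now has a 32.9 kcal/mol barrier in electronic energy above the reactant at its lowest located minimum at PBE0-D3(BJ)/def2-SVP//B3LYP-D3(BJ)/def2-SVP in the gas phase. The open chain comes with a reaction energy of 22.8 kcal/mol in electronic energy between the separate, relaxed molecules of the two sides at PBE0-D3(BJ)/def2-SVP//B3LYP-D3(BJ)/def2-SVP in the gas phase. In electronic energy in the gas phase, the change from B3LYP-D3(BJ)/def2-SVP to PBE0-D3(BJ)/def2-SVP//B3LYP-D3(BJ)/def2-SVP raises the barrier, counted from the reactant at its lowest located minimum, by 4.7 kcal/mol.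

And with the basis set of PBE0-D3(BJ)/def2-TZVP, the geometries left as they are? The saddle point now carries a 33.7 kcal/mol barrier in electronic energy above the reactant at its lowest located minimum at PBE0-D3(BJ)/def2-TZVP//B3LYP-D3(BJ)/def2-SVP in the gas phase. For the open chain the figure is a reaction energy of 22.8 kcal/mol in electronic energy between the separate, relaxed molecules of the two sides at PBE0-D3(BJ)/def2-TZVP//B3LYP-D3(BJ)/def2-SVP in the gas phase. In electronic energy in the gas phase, the change from B3LYP-D3(BJ)/def2-SVP to PBE0-D3(BJ)/def2-TZVP//B3LYP-D3(BJ)/def2-SVP raises the barrier, counted from the reactant at its lowest located minimum, by 5.5 kcal/mol.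

What does M06-2X/6-31G(d) give for the same structures? Breaking S9-C7 here comes with a 34.9 kcal/mol barrier in electronic energy above the reactant at its lowest located minimum at M06-2X/6-31G(d)//B3LYP-D3(BJ)/def2-SVP in the gas phase. The ring and the open chain stand at a reaction energy of 20.4 kcal/mol in electronic energy between the separate, relaxed molecules of the two sides at M06-2X/6-31G(d)//B3LYP-D3(BJ)/def2-SVP in the gas phase. In electronic energy in the gas phase, the change from B3LYP-D3(BJ)/def2-SVP to M06-2X/6-31G(d)//B3LYP-D3(BJ)/def2-SVP raises the barrier, counted from the reactant at its lowest located minimum, by 6.7 kcal/mol.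

One level remains, ωB97X-D/def2-TZVP: what are its two values? The ring opening has a 35.6 kcal/mol barrier in electronic energy above the reactant at its lowest located minimum at ωB97X-D/def2-TZVP//B3LYP-D3(BJ)/def2-SVP in the gas phase. The open chain comes with a reaction energy of 21.2 kcal/mol in electronic energy between the separate, relaxed molecules of the two sides at ωB97X-D/def2-TZVP//B3LYP-D3(BJ)/def2-SVP in the gas phase. In electronic energy in the gas phase, the change from B3LYP-D3(BJ)/def2-SVP to ωB97X-D/def2-TZVP//B3LYP-D3(BJ)/def2-SVP raises the barrier, counted from the reactant at its lowest located minimum, by 7.4 kcal/mol.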